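`C1CC[N:8]2[C@@H](c3ccco3)N(c3ccc([N+]([O-])=O)cc3)C(=O)[C@H]12.C[CH2:5][Br:9]`

The bonds at stake are N8-C5 and C5-Br9, in `C1CC[N:8]2[C@@H](c3ccco3)N(c3ccc([N+]([O-])=O)cc3)C(=O)[C@H]12.C[CH2:5][Br:9]>>C[CH2:5][N@+:8]12CCC[C@H]1C(=O)N(c1ccc([N+](=O)[O-])cc1)[C@@H]2c1ccco1.[Br-:9]`. N8-C5 forms and C5-Br9 breaks. In kind, the step is a halide displacement at carbon by a tertiary amine.

The substrate has two five-membered rings that share a carbon-nitrogen bond. N8 is the nitrogen of that shared bond, and it carries three carbons. In the product N8 carries four carbons and a positive charge, and the bromine stands alone as bromide.

How high is the barrier to this step? Is there one number for it, or several? Which kind of energy is meant, and from which zero is the count taken?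

For the numbers below, the zero is the separate molecules, with gas-phase electronic energy, where nothing else is named. Energies and structures stem from a neural network potential, OrbMol v2.

The saddle point of this step carries a 30.1 kcal/mol barrier above the separated molecules, in electronic energy. One starting conformer underlies the barrier.

What becomes of that number when the vibrations enter, as far as free energy? Here free energy comes with a treatment of low modes. After Grimme, the entropy of each vibration lies between that of a harmonic oscillator and that of a free rotor, and the softer the vibration, the closer it comes to the rotor, while zero-point energy and enthalpy stay harmonic. In free energy the saddle point shows a 44.6 kcal/mol barrier above the isolated molecules, in free energy (low modes treated after Grimme, 298 K, 1 atm). Free energy instead of electronic energy raises the barrier measured from the isolated molecules by 14.5 kcal/mol.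

And the zero of the count? Two partners offer two of them: the molecules apart, or the molecules in contact with each other. In electronic energy the saddle point also carries a 35.4 kcal/mol barrier above the complex of the two partners, in electronic energy. The electronic barrier is 5.3 kcal/mol higher from the two partners' complex than from the separate molecules. The potential was built to copy ωB97M-V with def2-TZVPD.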